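The reactant `C=[C:6]1C[CH:1]=[N:8][C:7]1=O` is a ring of five atoms. C7 is a carbonyl carbon, bonded on one side to the nitrogen N8 and on the other to C6. C6 carries an exocyclic methylene group. C1 is the carbon of the imine, double-bonded to N8, and a ring methylene group links it to C6.

Which bonds must change to reach `C=[C:6]1C[CH:1]1[N:8]=[C:7]=O`? C7-C6 breaks and C6-C1 forms. C1-N8 drops to a single bond and C7-N8 rises to a double bond. What remains is a ring of three carbons that still bears the exocyclic methylene group, with an isocyanate group on C1. In labelled form the step is `C=[C:6]1C[CH:1]=[N:8][C:7]1=O>>C=[C:6]1C[CH:1]1[N:8]=[C:7]=O`.

What would one expect from the structures alone? The forecaster pictured C6 migrating from C7 across N8 to C1. It reasoned that such a shift has no allowed way through and should cost a great deal of energy. The forecaster thought the cost would be offset in part by the cumulated isocyanate unit being set free and, mistakenly, by the methylene group on C6 spreading out whatever character develops there; in fact C6 is vinylic, and the orbital freed by breaking C7-C6 lies at right angles to the exocyclic π bond. The forecaster argued that C6 would have to come close to C1 before any bonding sets in, so that the cleavage of C7-C6 would run ahead of the closure. It expected a late transition state, with the old bond largely gone and the new one only partly made. Stretching, passing through an open arrangement and then closing should, the forecaster reasoned, give the path two stages over one saddle point.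

Two conventions come next. For the energies, unless something else is named, an energy here is an electronic energy at B3LYP-D3(BJ)/def2-SVP in the gas phase, and a barrier is counted from the minimum at the reactant end of the path. For the bonds, the bond orders are of Wiberg's kind, in the IAO basis.

Where do C1, C6 and C7 stand at the start of the stretch? The thing to look at is the distance across the ring from C6 to C1, set beside the bond that joins C6 to the carbonyl carbon: at 2% of the stretch of the path in which the bonds change the electronic energy at B3LYP-D3(BJ)/def2-SVP in the gas phase is 30.2 kcal/mol above the minimum at the reactant end of the path, with C6-C1 at 2.10 Å (bond order 0.06), C7-C6 at 1.56 Å (0.92).

What to look at next is the same pair of distances in the middle of the stretch. There the reacting atoms C1, N8, C7 and C6 make up a ring of four atoms, and at 50% of that stretch the energy is 76.9 kcal/mol, with C6-C1 at 1.77 Å (bond order 0.40), C7-C6 at 1.80 Å (0.63).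

How do the two changes stand relative to one another? In the calculation C6-C1 reaches half of its change at 55% of the stretch of the path in which the bonds change, and C7-C6 reaches half of its change at 58% of that stretch. On the sequence, the blind forecast that C7-C6 would change before C6-C1 along the path stays open: the calculation does not settle it. The forecast that the path would run in two stages does not hold: along the path the bonds change in one stage.

Where does the transition state lie? According to the computed path, the transition state lies at 60% of the stretch of the path in which the bonds change. As to its position, the blind forecast that the transition state would be late does not hold: judged by how far the bond changes have come, the transition state is central.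

How high is the top? The path's own level gives a barrier of 79.8 kcal/mol in electronic energy above the minimum at the reactant end of the path at B3LYP-D3(BJ)/def2-SVP in the gas phase. A single-point energy on the same geometries yields a barrier of 80.5 kcal/mol in electronic energy above the minimum at the reactant end of the path at ωB97M-V/def2-TZVP//B3LYP-D3(BJ)/def2-SVP in the gas phase. Regarding the height, the blind forecast of 45.0 kcal/mol for the barrier in electronic energy above the minimum at the reactant end of the path at B3LYP-D3(BJ)/def2-SVP in the gas phase was 34.8 kcal/mol too low.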